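`C[C@@:2]1(C(F)F)[CH:1]=[CH:3][O:6]1>>C/[C:2](C(F)F)=[CH:1]/[CH:3]=[O:6]`

`C[C@@:2]1(c2c(F)c(F)c(F)c(F)c2F)[CH:1]=[CH:3][O:6]1>>C/[C:2](c1c(F)c(F)c(F)c(F)c1F)=[CH:1]/[CH:3]=[O:6]`

Taken from left to right as drawn, the one reaction is a four-electron ring opening of a 2H-oxete and so is the other.

Both reactions share a methyl group on C2 and the four atoms whose bonds change: C1, C2, C3 and O6. The left-hand side of the difluoromethyl member and of the pentafluorophenyl member is a four-membered ring. Going round it, the atoms run C2, C1, C3, O6 and back to C2. The right-hand side of each member is an open chain that ends in an aldehyde, with C3 as the aldehyde carbon and O6 as its oxygen. The bond changes are the same in both members. O6-C2 breaks, and with it the ring is gone. C1-C2 rises to a double bond. C3-C1 drops to a single bond. O6-C3 rises to a double bond. The one group that is changed stands on C2: a difluoromethyl group in the difluoromethyl member, and a six-membered ring carrying five fluorines, joined through a ring carbon, in the pentafluorophenyl member. On each side, that group sits directly on an atom whose bonds change. On the left-hand side, C2 has four neighbours: O6, C1, the methyl carbon and the group. On the right-hand side, it has three, with O6 now further off along the chain.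

A difference of 1.0 kcal/mol or less is too close to call; above that, the lower reaction energy is the more negative or less positive one; only the medium changes; the reaction energies stay electronic and at B3LYP-D3(BJ)/def2-SVP; both reaction energies are defined alike: the difference between the reactant and the product, each at its lowest located minimum, with the left-hand side subtracted; structures are not part of the comparison: reactants and products are the gas-phase ones in both media.

The difluoromethyl member has a reaction energy of -24.9 kcal/mol in the gas phase, the pentafluorophenyl member one of -29.2 kcal/mol: a difference of 4.3 kcal/mol, and the pentafluorophenyl member lies lower.

For the reaction energy in a conductor-like polarizable continuum model of acetonitrile the calculation returns -25.6 kcal/mol for the difluoromethyl member and -31.0 kcal/mol for the pentafluorophenyl member, so that the pentafluorophenyl member lies 5.4 kcal/mol lower.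

Subtracting the difluoromethyl member's reaction energy from the pentafluorophenyl member's gives the energy of a formal exchange: the pentafluorophenyl member's reaction forwards, the difluoromethyl member's backwards.

The step from the gas phase to the conductor-like model of acetonitrile changes the reaction energy of the difluoromethyl member by -0.7 kcal/mol and that of the pentafluorophenyl member by -1.8 kcal/mol: the difference goes from -4.3 kcal/mol to -5.4 kcal/mol, a change of 1.1 kcal/mol.

For this class the count runs over 368 pairs, which draw on 264 reactions: 0.6 kcal/mol is the median size of a difference's change, 1.0 kcal/mol that of a reaction energy's shift; in eight pairs out of ten the change is 1.1 kcal/mol or less; of 303 pairs with a lower member in the gas phase, that member is still the lower in the conductor-like model of acetonitrile in 289, the other one in none, and the call is too close in 14; this pair is part of that count.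

Looking ahead to the next pair of this class, take the difference as it stands in the gas phase and use that value in the conductor-like model of acetonitrile: eight pairs out of ten stay within 1.1 kcal/mol; the lower member stays the lower in 289 of 303 pairs that can be ranked; for a single reaction energy the median shift is 1.0 kcal/mol, above the difference's 0.6 kcal/mol yet under two times that; the accuracy of the continuum model is not what these counts test.

This pair's own difference changes by 1.1 kcal/mol between the two settings, within the rule's 1.1 kcal/mol; the pentafluorophenyl member stays the lower member, in the gas phase and in the conductor-like model of acetonitrile.

How often such an estimate holds was counted on some computed cases of the class; for further cases it may hold less often.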